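In `C[C:6](=O)[CH:1](C)C.[NH3:8]>>C[C:6](=O)[NH2:8].C[CH2:1]C` the bonds to be made are C1-H8 and C6-N8, and the bonds to be broken are H8-N8 and C1-C6. This step is classed by the bonds that change in it: a carbon-hydrogen bond forms, a carbon-nitrogen bond forms, a carbon-carbon bond breaks and a hydrogen-nitrogen bond breaks; the other members are steps that start from two molecules, taken from a public data set and computed anew, that share this pattern. The sorting looks at the changing bonds and at which of them share an atom, at nothing beyond in the molecules; the members hold up to 10 non-hydrogen atoms.

What are the two molecules? One is a ketone of six non-hydrogen atoms, five carbons and one oxygen, and the other is ammonia. Neither molecule carries a formal charge.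

What sits at the reacting atoms? The carbonyl carbon C6 carries the oxygen through a double bond, a methyl group, and C1. C1 is the central carbon of an isopropyl group: it bears two methyl groups and one hydrogen besides its single bond to C6. N8 is the nitrogen of ammonia, with three hydrogens and no other neighbour, and H8 is one of those three.

Which atoms make up the reacting set? At the saddle point C1, C6, N8 and H8 form a ring of four atoms.

What is new in the products? One product is an amide: C6 now bears N8 where it bore C1, and N8 has two hydrogens left. The other is propane, in which C1 bears the former H8 as its second hydrogen.

Electronic energies in the gas phase, barriers from the separated molecules; both levels on geometries from B3LYP-D3(BJ)/def2-SVP. -4.3 kcal/mol: by so much this step's barrier moves from B3LYP/def2-SVP, 66.3 kcal/mol, to B3LYP-D3(BJ)/def2-SVP, 62.0 kcal/mol. For that change the class's median is -6.2 kcal/mol over 90 steps computed alike; eight of ten lie between -7.7 kcal/mol and -4.5 kcal/mol; this step lies over the upper end of that span. For a next step of this class computed alike, add the class's median to its barrier at B3LYP/def2-SVP and allow 1.7 kcal/mol either way for the barrier at B3LYP-D3(BJ)/def2-SVP: it held in eight of ten or more of these steps. This step's own two misses: 4.3 kcal/mol with nothing added, 1.9 kcal/mol with the median added (60.1 kcal/mol against 62.0 kcal/mol); the second is outside the allowance. This step belongs to the 90 steps counted.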